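`[N-:7]=[N+:1]=[O:3].C1CC1[CH:4]=[CH2:6]>>C1CC1[C@@H:4]1[N:7]=[N:1][O:3][CH2:6]1`

`[N-:7]=[N+:1]=[O:3].CC(C)O[CH:4]=[CH2:6]>>CC(C)O[C@@H:4]1[N:7]=[N:1][O:3][CH2:6]1`

Read from left to right, both reactions drawn here are of one class: each is a 1,3-dipolar cycloaddition of nitrous oxide to an alkene.

The one change between the two structures is the group on C4: a cyclopropyl ring, bonded through one of its carbons, in the cyclopropyl member, and an isopropoxy group, bonded through its oxygen, in the isopropoxy member. That group sits directly on C4, an alkene carbon that gains a new bond in the reaction. In both members the partner is nitrous oxide, a three-atom chain N7, N1, O3, with the negative formal charge on N7 and the positive one on N1. The alkene double bond joins C4 and C6, and C6 is a bare methylene end. Two bonds form: O3-C6 and N7-C4. No bond breaks outright as drawn: O3-N1 drops to a single bond, and C6-C4 drops to a single bond. Each product is a five-membered ring running C4, N7, N1, O3, C6 and back to C4, with a double bond between the two nitrogens and the group still on C4.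

For either member a barrier is the height above the separated molecules; the level B3LYP-D3(BJ)/def2-SVP and the gas phase apply to every barrier here; at 1.0 kcal/mol or less a gap counts as too close to call; each structure is optimised at B3LYP-D3(BJ)/def2-SVP, and the harmonic frequencies are computed on it at the same level; a free energy here means 298.15 K and an ideal gas at 1 atm for every molecule; from two separated molecules a barrier in free energy also counts the free motion that is lost when the two move as one at the saddle point, which the electronic energy leaves out.

The barriers in electronic energy are 24.8 kcal/mol for the cyclopropyl member and 26.6 kcal/mol for the isopropoxy member: the cyclopropyl member has the lower barrier, by 1.8 kcal/mol.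

The cyclopropyl member's barrier stands at 36.5 kcal/mol and the isopropoxy member's at 37.5 kcal/mol in free energy: 1.0 kcal/mol apart, and so too close to call.

Between electronic energy and free energy the two barriers move by +11.7 kcal/mol (the cyclopropyl member) and +10.9 kcal/mol (the isopropoxy member); the isopropoxy member's barrier less the cyclopropyl member's makes a gap of +1.8 kcal/mol before the change and of +1.0 kcal/mol after, a move of 0.8 kcal/mol.

With 214 pairs of 201 reactions of this class counted, 12.1 kcal/mol is the median size of a barrier's move and 0.3 kcal/mol that of a gap's; eight of ten gaps move by 0.7 kcal/mol or less; among the 120 pairs with a called gap in electronic energy the order is the same in free energy for 103, the other way round for none and too close to call for 17; the count takes in this pair too.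

If a further pair of this class is in question, carry the gap over from electronic energy to free energy unchanged and allow 0.7 kcal/mol, which covers eight cases of ten; against a gap's 0.3 kcal/mol, a barrier's own median move is 12.1 kcal/mol: twice as much or more; what is counted is what the change of the kind of energy does to a pair's gap, not the error of the harmonic treatment.

With 0.8 kcal/mol, the move of this pair's gap lies beyond the allowance of 0.7 kcal/mol; the order of the two is called in electronic energy and too close to call in free energy.

How often such an estimate holds was counted on some computed cases of the class; for further cases it may hold less often.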